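In `C[C:5](C)=[N+:7]=[N-:4].Fc1ccccc1C[C:3]#[CH:8]>>C[C:5]1(C)[N:7]=[N:4][CH:8]=[C:3]1Cc1ccccc1F`, two bonds have to form: C5-C3 and N4-C8. C5-N7 drops to a single bond. C3-C8 is drawn as a triple bond in the alkyne and as a double bond in the ring. As drawn, from left to right, this step is a 1,3-dipolar cycloaddition of a diazo compound to an alkyne.

In the diazo compound `C[C:5](C)=[N+:7]=[N-:4]`, C5 carries two methyl groups and is joined to N7, which bears the formal positive charge; N7 is joined to the terminal N4, which bears the formal negative charge. The alkyne `[CH:8]#[C:3]Cc1ccccc1F` ends in C8, which carries one hydrogen. Its inner carbon C3 carries a methylene group, and that group links it to a benzene ring with fluorine on the neighbouring ring carbon. In the product `C[C:5]1(C)[N:7]=[N:4][CH:8]=[C:3]1Cc1ccccc1F`, no atom carries a formal charge. Its five-membered ring runs through C5, N7, N4, C8 and C3 and back to C5, and N7 and N4 are joined by a double bond in this ring. C5 keeps both methyl groups, C3 keeps the methylene group with its fluorinated ring, and C8 keeps its hydrogen. Each new bond joins one end of the three-atom unit C5, N7, N4 to one end of the two-atom unit C3, C8: C5 goes to C3, and N4 goes to C8.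

The path is now followed from the reactant end. For the numbers along it, unless something else is named, an energy here is an electronic energy at B3LYP-D3(BJ)/def2-SVP in the gas phase and a barrier is counted from the complex of the two partners. The bond orders are of Wiberg's kind, in the IAO basis and the charges are IAO charges. The atoms to watch are C5, C3, N4 and C8: the point at 2% of the stretch of the path in which the bonds change has an electronic energy at B3LYP-D3(BJ)/def2-SVP in the gas phase of 9.6 kcal/mol above the complex of the two partners, with 2.69 Å for C5-C3 (bond order 0.06), 2.55 Å for N4-C8 (0.07).

Where does the transition state lie? The transition state lies at 32% of the stretch of the path in which the bonds change. How far have the two forming bonds come at that point? The two forming bonds have made 26% of their change in bond order at the transition state, on average: by that measure (under 40% early, over 60% late) it is early; where it lies on the way, in per cent of the stretch, is another measure. How high does the transition state stand? The calculation gives a barrier of 17.0 kcal/mol in electronic energy above the complex of the two partners at B3LYP-D3(BJ)/def2-SVP in the gas phase. Beside it stands a barrier of 19.0 kcal/mol in electronic energy above the complex of the two partners at ωB97M-V/def2-TZVP//B3LYP-D3(BJ)/def2-SVP in the gas phase. The path has a single stage.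

C5-C3 and N4-C8 are the bonds to read once more: the point at 96% of the stretch of the path in which the bonds change has an electronic energy at B3LYP-D3(BJ)/def2-SVP in the gas phase of 39.9 kcal/mol below the complex of the two partners, with 1.62 Å for C5-C3 (bond order 0.94), 1.57 Å for N4-C8 (0.99). The point at 96% of that stretch is not the path's end: its energy stands 10.4 kcal/mol above the minimum at the product end of the path. The step as drawn has a -50.3 kcal/mol reaction energy in electronic energy between the minima at the two ends of the path at B3LYP-D3(BJ)/def2-SVP in the gas phase.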